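The question is which number counts as the barrier of this step, and how that number moves with the way it is counted. The structures come first: `C[Si](C)(C)/[CH:2]=[CH:9]/[CH2:1][O:3][C:5](C)=[NH:8]>>C[Si](C)(C)[C@@H:2]([NH:8][C:5](C)=[O:3])[CH:9]=[CH2:1]`. On the left, C2 carries the trimethylsilyl group and is double-bonded to C9, C1 is a methylene carbon bearing O3, and O3 links it to C5, which carries a methyl group and a double bond to N8. On the right, C2 carries the trimethylsilyl group, N8 and C9, C5 is the amide carbon, and C1 is the methylene end of a double bond to C9. Reading the two sides against each other, N8-C2 forms and O3-C1 breaks. C5-O3 rises to a double bond, and so does C1-C9, while N8-C5 and C9-C2 each drop to a single bond.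

As drawn, from left to right, this step is a [3,3]-sigmatropic rearrangement of an allylic imidate to an amide (the Overman type).

At the saddle point the reacting atoms form a ring of six atoms, and its shape is a chair. How high does that saddle point stand? What happens to the figure when the kind of energy changes, and what happens when the level of theory changes?

The setting, unless another is named: electronic energy, ωB97M-V/def2-TZVP//B3LYP-D3(BJ)/def2-SVP, the gas phase, with a barrier measured from the reactant at its lowest located minimum. The calculation finds a barrier of 40.8 kcal/mol in electronic energy above the reactant at its lowest located minimum at ωB97M-V/def2-TZVP//B3LYP-D3(BJ)/def2-SVP in the gas phase. Next on the ladder of kinds stands a barrier of 39.5 kcal/mol in electronic energy with zero-point energy above the reactant at its lowest located minimum at ωB97M-V/def2-TZVP//B3LYP-D3(BJ)/def2-SVP in the gas phase. The enthalpy of activation is the difference in enthalpy between the saddle point and the reactant, which is the difference in electronic energy with the zero-point and thermal energy terms included. For this step there is a barrier of 39.0 kcal/mol in enthalpy above the reactant at its lowest located minimum at ωB97M-V/def2-TZVP//B3LYP-D3(BJ)/def2-SVP in the gas phase. The next kind brings a barrier of 41.3 kcal/mol in free energy (harmonic, 1 atm) above the reactant at its lowest located minimum at ωB97M-V/def2-TZVP//B3LYP-D3(BJ)/def2-SVP in the gas phase. Changing the treatment of the low modes leads to a barrier of 40.5 kcal/mol in free energy (low modes after Grimme, 1 atm) above the reactant at its lowest located minimum at ωB97M-V/def2-TZVP//B3LYP-D3(BJ)/def2-SVP in the gas phase. Moving to the other standard state brings a barrier of 41.3 kcal/mol in free energy (harmonic, 1 M) above the reactant at its lowest located minimum at ωB97M-V/def2-TZVP//B3LYP-D3(BJ)/def2-SVP in the gas phase and a barrier of 40.5 kcal/mol in free energy (low modes after Grimme, 1 M) above the reactant at its lowest located minimum at ωB97M-V/def2-TZVP//B3LYP-D3(BJ)/def2-SVP in the gas phase.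

Now the kind of energy stays fixed and the level of theory changes. What do the other levels give on the same geometries? Keeping the structures of the saddle point and of the minima on both sides as B3LYP-D3(BJ)/def2-SVP gave them, the barrier in electronic energy above the reactant at its lowest located minimum in the gas phase is 34.8 kcal/mol at B3LYP-D3(BJ)/def2-SVP, 38.7 kcal/mol at PBE0-D3(BJ)/def2-SVP, 38.3 kcal/mol at PBE0-D3(BJ)/def2-TZVP, 42.1 kcal/mol at ωB97X-D/def2-SVP and 40.8 kcal/mol at ωB97M-V/def2-TZVP. The comparison with the level of the geometries runs through each of the others in turn. To begin with, from B3LYP-D3(BJ)/def2-SVP to PBE0-D3(BJ)/def2-SVP//B3LYP-D3(BJ)/def2-SVP the barrier, counted from the reactant at its lowest located minimum, rises by 3.9 kcal/mol; both barriers are in electronic energy in the gas phase. Then, from B3LYP-D3(BJ)/def2-SVP to PBE0-D3(BJ)/def2-TZVP//B3LYP-D3(BJ)/def2-SVP the barrier, counted from the reactant at its lowest located minimum, rises by 3.5 kcal/mol; both barriers are in electronic energy in the gas phase. Finally, from B3LYP-D3(BJ)/def2-SVP to ωB97X-D/def2-SVP//B3LYP-D3(BJ)/def2-SVP the barrier, counted from the reactant at its lowest located minimum, rises by 7.3 kcal/mol; both barriers are in electronic energy in the gas phase.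

Where does the step lead? The step has a reaction energy that comes to -14.3 kcal/mol in electronic energy between the minima at the two ends of the path at ωB97M-V/def2-TZVP//B3LYP-D3(BJ)/def2-SVP in the gas phase. It also shows a reaction energy that comes to -17.4 kcal/mol in electronic energy between the minima at the two ends of the path at B3LYP-D3(BJ)/def2-SVP in the gas phase.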